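What does one see first in `c1cc(CCCn2cnc3[C@@H](O)CN=CNc23)c([C@@:2](OCC(F)(F)F)([O-:7])[NH+:6]2CCCC2)c(c1)F.c1c[c:11](=[O:5])[nH:3]cc1>>C1[N:6]([C@:2](OCC(F)(F)F)([OH:7])c2c(F)cccc2CCCn2c3NC=NC[C@H](O)c3nc2)CCC1.c1ccc[c:11]([OH:5])[n:3]1`? The forecaster reasoned that the substrate carried an ammonium centre at N6 and an alkoxide at O7 on the same carbon, C2. The forecaster thought that such charge separation across a single carbon was very costly in the gas phase. Neutralising it should release a great deal of energy. That release should easily outweigh the penalty for the tautomer change in the pyridone.

Before trusting that, what can be read off the drawing? Four bonds to hydrogen change: O7-H3 and H6-O5 form, while N6-H6 and N3-H3 break. In the pyridone, N3 bears H3 and O5 is doubly bonded to C11.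

Which site would push the hardest? The forecaster judged that the trifluoroethoxy group and the fluoroaryl ring should weaken the alkoxide somewhat. It reasoned, mistakenly, that O7 should remain a far stronger base than the deprotonated pyridone nitrogen; with the ammonium on the same carbon, O7 is probably the weaker base. It thought the N6 ammonium a strong acid toward O5 once that ring gained anionic character.

What then of the height? The forecaster concluded that the barrier should be low. It reasoned that the free energy correction should change little because the bridging ring was organised.

How would the two protons share the work? The forecaster expected H3 to go first, driven by the basic alkoxide. At the transition state H3 should be largely attached to O7. The N6-H6 bond should be only moderately stretched from a normal ammonium length. O5 should become more basic once H3 left N3.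

All of that is reasoning; what does the calculation hold? The change drawn is a proton relay by way of 2-pyridone which converts a zwitterionic tetrahedral adduct into the neutral one. The energies and coordinates were taken from OrbMol v2 (a neural network potential). Gas-phase free energy (Grimme's treatment of low modes, 298 K, 1 atm) is meant, counted from the starting minimum; at the start of the path the molecules form one complex.

How high does the barrier lie? The calculation arrives at a barrier that comes to 5.1 kcal/mol. The blind forecast of 3.0 kcal/mol for the barrier lay 2.1 kcal/mol too low. The start is one located arrangement of the partners, in one conformer, which need not be the lowest.

And how do the two sides compare? Their balance is a reaction energy that comes to 0.2 kcal/mol from one end of the path to the other, with the products together as one complex. At this level, from complex to complex, the step is less favourable than the clearly downhill one that the forecaster expected.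

What remains to be asked concerns the protons themselves, and one definition is needed for that: Wiberg bond orders were taken from GFN2-xTB.

Where does H3 stand? The structures on the two sides show N3-H3 at 1.04 Å at the path's reactant end and O7-H3 measuring 1.00 Å at the path's product end. Between those two pictures, the saddle point has N3-H3 at 1.17 Å at the transition state and O7-H3 measuring 1.33 Å in the transition state. The guess of 1.15 Å for O7-H3 lay 0.18 Å too short.

The saddle point also carries a bond order of 0.58 for N3-H3 and a bond order of 0.31 for O7-H3.

What about the carbon-oxygen bonds at the two oxygens? That same structure has a bond order of 1.15 for O7-C2 and a bond order of 1.31 for O5-C11.

Where, finally, does H6 stand? Here the saddle point has a bond order of 0.35 for N6-H6 and a bond order of 0.51 for H6-O5. The two sides show H6-O5 of length 0.99 Å at the product end of the path and N6-H6 measuring 1.04 Å at the reactant end. In the saddle point itself the calculation finds an H6-O5 distance of 1.16 Å at the saddle point and N6-H6 measuring 1.37 Å in the transition structure. The guess of 1.20 Å for N6-H6 lay 0.17 Å too short. The guess that H3 would go first did not hold, as H6 is further transferred at the saddle point. The potential was trained to match ωB97M-V with def2-TZVPD. The energy of the saddle point was lowered by three tenths of a kcal/mol, a correction fitted to DFT on related steps.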